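Bonds to make and break, read off `c1coc([S@@:2]([S:4][CH3:9])=[O:7])n1>>[CH2:9]=[S:4].c1coc([S:2][OH:7])n1`: H9-O7 forms, H9-C9 and S4-S2 break. The step drawn here, read from left to right, is a syn elimination of a thiosulfinate over five centres, giving a thiocarbonyl compound and a sulfenic acid. The reactant, `[CH3:9][S:4][S@@:2](=[O:7])c1ncco1`, is the methyl thiosulfinate of an oxazole. S2 is drawn as a stereocentre, and it bears O7 as a double-bonded oxygen, S4, and the oxazole ring, attached through the ring carbon between oxygen and nitrogen. H9 is one of the three hydrogens on C9, a methyl carbon with no other substituent. One product, `[CH2:9]=[S:4]`, is thioformaldehyde: C9-S4 rises to a double bond, and C9 is a methylene end. The other product, `[OH:7][S:2]c1ncco1`, is the sulfenic acid of that oxazole: S2-O7 drops to a single bond, and O7 is a hydroxyl oxygen carrying the former H9. The stereocentre at S2 is gone in this product. Everything here is at B3LYP-D3(BJ)/def2-SVP in the gas phase, the geometries and harmonic frequencies too; a reaction energy here is the product side's energy less the reactant side's, taken between the separate, relaxed molecules of the two sides; throughout this class one molecule becomes two. This step's reaction energy is 14.5 kcal/mol in electronic energy and 12.0 kcal/mol with zero-point energy: a correction of -2.5 kcal/mol. Every vibration keeps some energy even at absolute zero, its zero-point energy; two molecules made from one have fewer vibrations together than the one had. Leaving the class aside and counting all 8,144 computed steps in which one molecule becomes two, none larger than 24 non-hydrogen atoms, the correction has a median of -3.8 kcal/mol, and four in five lie between -5.0 kcal/mol and -2.4 kcal/mol; without a class to go by, the estimate is the electronic reaction energy less 3.8 kcal/mol, give or take 1.4 kcal/mol. Set apart as this class, 83 counted steps show a median correction of -2.5 kcal/mol, with -2.8 kcal/mol to -2.0 kcal/mol for four in five; this step lies inside that range. For a further step of the class: take 2.5 kcal/mol off its electronic reaction energy to obtain the one with zero-point energy; margin 0.5 kcal/mol, as far as that range reaches from the median; the margins told here describe the correction's spread, not the reaction energy's accuracy. For this step the count of molecules alone leads to 10.7 kcal/mol, the calculation to 12.0 kcal/mol: a gap of 1.3 kcal/mol, inside the count's margin of 1.4 kcal/mol. The class's rule on this step: 14.5 kcal/mol less 2.5 kcal/mol gives 12.0 kcal/mol, which is the computed value to the tenth; here the class's rule comes nearer.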